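`COc1ccc([C:5]2=[CH:3][CH2:6][O:7][C:1](=O)[CH2:9]2)cc1`

How high is the barrier for this ring to lose carbon dioxide, and how much does that number depend on the level of theory?

Start with the bonds. C9-C1 breaks and C6-O7 breaks, and no bond forms between atoms that were apart. The rest is a change of order along the existing skeleton: C9-C5 rises to a double bond, C3-C6 rises to a double bond, O7-C1 rises to a double bond, and C5-C3 drops to a single bond.

Now look at the drawing of `COc1ccc([C:5]2=[CH:3][CH2:6][O:7][C:1](=O)[CH2:9]2)cc1`. It has a six-membered ring of C1, O7, C6, C3, C5 and C9, with its carbon-carbon double bond between C5 and C3 and an aryl ring carrying a methoxy group on C5. C1 and O7 leave with the carbonyl oxygen as carbon dioxide. C9, C5, C3 and C6 remain as the chain of the diene `[CH2:6]=[CH:3][C:5](=[CH2:9])c1ccc(OC)cc1`, and the aryl ring stays on C5.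

As drawn, from left to right, this step is a retro-hetero-Diels-Alder loss of carbon dioxide from a 3,6-dihydro-2-pyranone to a diene.

The saddle point of this step and the minima on both sides were optimised at B3LYP-D3(BJ)/def2-SVP, and each other level is a single point on those geometries. For the energies, what follows is electronic energy at B3LYP-D3(BJ)/def2-SVP in the gas phase wherever nothing else is named, with each barrier counted from the reactant at its lowest located minimum. Two questions are open. What does going to each other level do to the barrier? And what height does the barrier have at each level?

Begin with a new functional and a new basis set. Going from B3LYP-D3(BJ)/def2-SVP to M06-2X/6-311+G(d,p)//B3LYP-D3(BJ)/def2-SVP, in electronic energy in the gas phase, raises the barrier, counted from the reactant at its lowest located minimum, by 6.1 kcal/mol.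

Keep that functional and change the basis set. Going from B3LYP-D3(BJ)/def2-SVP to M06-2X/def2-TZVP//B3LYP-D3(BJ)/def2-SVP, in electronic energy in the gas phase, raises the barrier, counted from the reactant at its lowest located minimum, by 7.3 kcal/mol.

Keep that basis set and change the functional. Going from B3LYP-D3(BJ)/def2-SVP to PBE0-D3(BJ)/def2-TZVP//B3LYP-D3(BJ)/def2-SVP, in electronic energy in the gas phase, raises the barrier, counted from the reactant at its lowest located minimum, by 2.6 kcal/mol.

A third functional on the same basis set is still to come. Going from B3LYP-D3(BJ)/def2-SVP to ωB97M-V/def2-TZVP//B3LYP-D3(BJ)/def2-SVP, in electronic energy in the gas phase, raises the barrier, counted from the reactant at its lowest located minimum, by 5.6 kcal/mol.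

Now for the heights themselves, with the geometry's own level in front and the other levels in the same order. On the geometries optimised at B3LYP-D3(BJ)/def2-SVP, the saddle point's and those of the minima on both sides, the barrier in electronic energy above the reactant at its lowest located minimum in the gas phase comes to 35.4 kcal/mol at B3LYP-D3(BJ)/def2-SVP, 41.5 kcal/mol at M06-2X/6-311+G(d,p), 42.7 kcal/mol at M06-2X/def2-TZVP, 38.0 kcal/mol at PBE0-D3(BJ)/def2-TZVP and 41.0 kcal/mol at ωB97M-V/def2-TZVP.

The step also has an energy change from the ring to its two products, so take the reaction energies in that order too. The calculation begins with a reaction energy of 4.6 kcal/mol in electronic energy between the separate, relaxed molecules of the two sides at B3LYP-D3(BJ)/def2-SVP in the gas phase. Next comes a reaction energy of 3.2 kcal/mol in electronic energy between the separate, relaxed molecules of the two sides at M06-2X/6-311+G(d,p)//B3LYP-D3(BJ)/def2-SVP in the gas phase. Then stands a reaction energy of 3.4 kcal/mol in electronic energy between the separate, relaxed molecules of the two sides at M06-2X/def2-TZVP//B3LYP-D3(BJ)/def2-SVP in the gas phase. After it comes a reaction energy of 6.9 kcal/mol in electronic energy between the separate, relaxed molecules of the two sides at PBE0-D3(BJ)/def2-TZVP//B3LYP-D3(BJ)/def2-SVP in the gas phase. The series closes with a reaction energy of 3.1 kcal/mol in electronic energy between the separate, relaxed molecules of the two sides at ωB97M-V/def2-TZVP//B3LYP-D3(BJ)/def2-SVP in the gas phase.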